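The diene `Cl[C:7]1=[CH:9][CH:8]=[CH:2]CC1` carries a chlorine on C7, one of its two end carbons, while C2 at the other end bears a hydrogen. The partner is `[CH2:1]=[CH:5]C=O` in the formyl member and `[CH2:1]=[CH:5]C(N)=O` in the carbamoyl member. The group that varies stands on C5, an atom that gains a bond. That new bond, C7-C5, joins it directly to the chlorine-bearing carbon, and C2-C1 forms at the methylene end of the partner. In the product C9-C8 rises to a double bond, C7-C9 drops to a single bond, C8-C2 drops to a single bond and C5-C1 drops to a single bond.

What should the change of group do to the barrier? The forecaster reasoned that the whole difference would lie in how strongly the group on C5 pulls electron density out of the alkene. It expected the formyl carbonyl to conjugate with the C5-C1 double bond and to make C1 markedly electrophilic. The forecaster argued that the nitrogen lone pair of the carbamoyl group would compete with the alkene for its carbonyl. That group should therefore withdraw less, and the charge transfer at the transition state should be smaller. The forecaster expected the formyl member to have the lower barrier, and it guessed a definite size for the gap.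

What follows is electronic energy at ωB97M-V/def2-TZVP on geometries from B3LYP-D3(BJ)/def2-SVP in the gas phase wherever nothing else is named, with each barrier counted from the separated molecules. On the order of the two barriers: the blind forecast that the formyl member would have the lower barrier does not hold: the barrier in electronic energy above the separated molecules at ωB97M-V/def2-TZVP//B3LYP-D3(BJ)/def2-SVP in the gas phase for the carbamoyl member, 16.9 kcal/mol, is lower than that for the formyl member, 18.5 kcal/mol. The blind forecast of 3.0 kcal/mol for the gap by which the formyl member would lie below the other, both barriers taken in electronic energy above the separated molecules at ωB97M-V/def2-TZVP//B3LYP-D3(BJ)/def2-SVP in the gas phase, came out 4.6 kcal/mol too large. Set side by side, the barrier in electronic energy above the separated molecules at ωB97M-V/def2-TZVP//B3LYP-D3(BJ)/def2-SVP in the gas phase of the carbamoyl member lies 1.6 kcal/mol below that of the formyl member.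

What happens at the reacting atoms? Each transition state is exo, with the carbonyl group on C5 s-cis to the C5-C1 double bond, and its reacting atoms form a ring of six atoms. Charges are IAO charges and bond orders are Wiberg bond orders in the IAO basis, at B3LYP-D3(BJ)/def2-SVP. The changed group stands on C5. The bond to ask about is C7-C5, beside C2-C1, and the question is how far each has come. At the transition state of the formyl member, C7-C5 is less advanced than C2-C1, and at the transition state of the carbamoyl member, C2-C1 is further along than C7-C5.

Now the progress of the step as a whole. The transition state is early in both members. The two members are about the same in the mean share of their change in bond order that the two forming bonds have made, the charge on C7, the charge on C2, the charge on C5 and the charge on C1, all at the transition state.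

How evenly do the two forming bonds share the change? The synchronicity at the transition state of the carbamoyl member, 0.78, is larger than that at the transition state of the formyl member, 0.65.

Where does the step end? The reaction energy in electronic energy between the separate, relaxed molecules of the two sides at ωB97M-V/def2-TZVP//B3LYP-D3(BJ)/def2-SVP in the gas phase for the formyl member, -37.1 kcal/mol, is higher than that for the carbamoyl member, -40.1 kcal/mol.

One last look at the two barriers: the barrier in electronic energy above the separated molecules at B3LYP-D3(BJ)/def2-SVP in the gas phase for the carbamoyl member, 8.8 kcal/mol, is lower than that for the formyl member, 9.9 kcal/mol.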